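Which bonds change in this step, and how far does its barrier depend on the kind of calculation behind it? In `C[S@+:8]([CH2:7][CH:1]=[CH2:3])[CH-:9]c1ccco1>>C[S:8][C@@H:9](c1ccco1)[CH2:3][CH:1]=[CH2:7]`, the sulfur S8 carries the formal positive charge and three carbon groups: a methyl group, an allyl group attached through C7, and C9. C9 carries the formal negative charge, one hydrogen and a furan ring, joined to C9 through the ring carbon next to the ring oxygen. The step drawn here, read from left to right, is a [2,3]-sigmatropic rearrangement of an allylic sulfonium or ammonium ylide.

The furan ring is a five-membered ring of four carbons and one oxygen, and it stands unchanged in both structures, as does the methyl group on S8. The allyl group is a three-carbon unit: C7 is a methylene bonded to S8, C1 bears one hydrogen, and C3 is a terminal methylene double-bonded to C1. Read along the connections, the atoms run C9, S8, C7, C1, C3, so C9 and C3 are the two ends of this chain. The bond C3-C9 forms, and C7-S8 breaks. Within the allyl unit, C1-C7 rises to a double bond and C3-C1 drops to a single bond.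

In the product, S8 is a neutral thioether sulfur bearing the methyl group and C9, and neither S8 nor C9 carries a formal charge. C9 now bears four different groups: hydrogen, the furan ring, the methylthio group and the new allyl group, attached through C3 and ending in C7 as its terminal methylene.

Barriers from the reactant at its lowest located minimum, in electronic energy, in the gas phase, on geometries optimised at B3LYP-D3(BJ)/def2-SVP. At B3LYP-D3(BJ)/def2-SVP this step's barrier is 3.7 kcal/mol, at B3LYP-D3(BJ)/def2-TZVP 6.0 kcal/mol: a move by +2.3 kcal/mol. The 31 steps of its class computed alike show +1.7 kcal/mol in the median for that change, eight of ten between -0.1 kcal/mol and +2.3 kcal/mol: this step lies at the upper edge of that span. Add the class's median to a barrier at B3LYP-D3(BJ)/def2-SVP: in eight of ten or more of these steps the sum lay within 1.8 kcal/mol of the barrier at B3LYP-D3(BJ)/def2-TZVP; on a next step of the class allow for as much. On this step itself 3.7 kcal/mol with the median added gives 5.4 kcal/mol, 0.6 kcal/mol from the 6.0 kcal/mol at B3LYP-D3(BJ)/def2-TZVP: within that allowance; taken as it is, the barrier at B3LYP-D3(BJ)/def2-SVP misses that at B3LYP-D3(BJ)/def2-TZVP by 2.3 kcal/mol; this step is itself among the 31 steps counted.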